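As drawn, the reactant `[H]/N=[CH:2]\[CH2:3][C:4](C(N)=O)=[O:9]` is a short open chain with three groups in a row: an imine at one end, a ketone in the middle and a primary amide at the other end. The product of this step is `[H]/N=[CH:2]\[O:9][C:4](C(N)=O)=[CH2:3]`. A class means here the same pattern of bonds that form, break or change their order, between the same elements; its members are steps of two public data sets, computed anew.

C2 is the imine carbon. It carries one hydrogen, a double bond to a nitrogen that bears one hydrogen of its own, and a single bond to C3. C3 is a methylene group standing between the imine carbon and the ketone carbon. C4 is that ketone carbon: it holds O9 by a double bond and C3 by a single bond, and its third neighbour is the carbonyl carbon of the amide. The amide group stays attached to C4 on both sides of the arrow, and none of its bonds changes as drawn. The carbon-nitrogen double bond at C2 also stands in reactant and product alike.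

The change lies in four atoms joined in a row: C2 to C3, C3 to C4, C4 to O9. The imine carbon changes partner, from C3 to O9. C2-C3 breaks and C2-O9 forms. C4-O9 drops to a single bond, leaving O9 as a bridge between C2 and C4. C4-C3 rises to a double bond, leaving C3 as a methylene end. At the saddle point the reacting atoms form a ring of four atoms. No hydrogen changes its atom, and reactant and product are isomers.

Barriers from the minimum at the reactant end of the path, in electronic energy, in the gas phase, on geometries optimised at B3LYP-D3(BJ)/def2-SVP. This step's barrier reads 69.9 kcal/mol at B3LYP/def2-SVP and 69.0 kcal/mol at B3LYP-D3(BJ)/def2-SVP, a move by -0.9 kcal/mol. The class's own record, 241 steps computed alike: a median move of +0.3 kcal/mol, eight of ten from -0.4 kcal/mol to +0.7 kcal/mol: this step lies under the lower end of that span. A small median move, +0.3 kcal/mol: what counts on a next step of this class computed alike is the allowance, 0.7 kcal/mol around the barrier at B3LYP/def2-SVP with the median added: it held in eight of ten or more of these steps. This step's own sum, 70.2 kcal/mol, misses its barrier at B3LYP-D3(BJ)/def2-SVP by 1.2 kcal/mol: more than the allowance; taken as it is, the barrier at B3LYP/def2-SVP misses that at B3LYP-D3(BJ)/def2-SVP by 0.9 kcal/mol; this step is itself among the 241 steps counted.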